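`C[C:6]([CH:3]=[CH2:7])=[CH2:9].O=C(C(F)(F)F)[CH:5]=[CH2:2]`

Look at the bonds with me. Two new bonds are made: C7-C5 forms and C9-C2 forms. Nothing breaks outright. C7-C3 drops to a single bond, C6-C9 drops to a single bond, C5-C2 drops to a single bond, and C3-C6 rises to a double bond. The diene `[CH2:7]=[CH:3][C:6](=[CH2:9])C` carries a methyl group on C6; its partner `[CH2:2]=[CH:5]C(=O)C(F)(F)F` carries the trifluoroacetyl group on C5. You end with `CC1=CC[C@@H](C(=O)C(F)(F)F)CC1`. At the saddle point the reacting atoms make a ring of six, with the diene s-cis and the approach exo.

How high is the barrier? Which number do you quote? You need a convention before you can say anything: energies are given in electronic energy at ωB97M-V/def2-TZVP//B3LYP-D3(BJ)/def2-SVP in the gas phase, unless something else is named, and a barrier is counted from the separated molecules.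

With that fixed, the calculation finds a barrier of 14.2 kcal/mol in electronic energy above the separated molecules at ωB97M-V/def2-TZVP//B3LYP-D3(BJ)/def2-SVP in the gas phase. What does zero-point energy do to it? You now read a barrier of 15.7 kcal/mol in electronic energy with zero-point energy above the separated molecules at ωB97M-V/def2-TZVP//B3LYP-D3(BJ)/def2-SVP in the gas phase. Move on to thermal terms, and you have a barrier of 15.1 kcal/mol in enthalpy above the separated molecules at ωB97M-V/def2-TZVP//B3LYP-D3(BJ)/def2-SVP in the gas phase. And free energy? The same saddle point now stands for a barrier of 27.7 kcal/mol in free energy (harmonic, 1 atm) above the separated molecules at ωB97M-V/def2-TZVP//B3LYP-D3(BJ)/def2-SVP in the gas phase.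

Soft vibrations can be handled in another way. In the treatment after Grimme, each vibration's entropy is placed between that of a harmonic oscillator and that of a free rotor, moving toward the rotor as the vibration gets softer, while zero-point energy and enthalpy remain harmonic. Computed this way, the step has a barrier of 28.9 kcal/mol in free energy (low modes after Grimme, 1 atm) above the separated molecules at ωB97M-V/def2-TZVP//B3LYP-D3(BJ)/def2-SVP in the gas phase. Change the standard state as well, and you get a barrier of 27.0 kcal/mol in free energy (low modes after Grimme, 1 M) above the separated molecules at ωB97M-V/def2-TZVP//B3LYP-D3(BJ)/def2-SVP in the gas phase.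

Now keep the geometries and change the level of theory. What do you find? Side by side, with the saddle point and the minima on both sides kept as optimised at B3LYP-D3(BJ)/def2-SVP, the barrier in electronic energy above the separated molecules in the gas phase comes to 6.5 kcal/mol at B3LYP-D3(BJ)/def2-SVP, 10.0 kcal/mol at B3LYP-D3(BJ)/def2-TZVP, 4.5 kcal/mol at PBE0-D3(BJ)/def2-SVP, 12.3 kcal/mol at ωB97X-D/6-311+G(d,p) and 14.2 kcal/mol at ωB97M-V/def2-TZVP. Measure each against the geometry's own level. For the basis set, going from B3LYP-D3(BJ)/def2-SVP to B3LYP-D3(BJ)/def2-TZVP//B3LYP-D3(BJ)/def2-SVP, in electronic energy in the gas phase, raises the barrier, counted from the separated molecules, by 3.6 kcal/mol. For another functional, going from B3LYP-D3(BJ)/def2-SVP to PBE0-D3(BJ)/def2-SVP//B3LYP-D3(BJ)/def2-SVP, in electronic energy in the gas phase, lowers the barrier, counted from the separated molecules, by 1.9 kcal/mol. And finally, going from B3LYP-D3(BJ)/def2-SVP to ωB97X-D/6-311+G(d,p)//B3LYP-D3(BJ)/def2-SVP, in electronic energy in the gas phase, raises the barrier, counted from the separated molecules, by 5.8 kcal/mol.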